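The reaction as drawn is `C[C:6]1=[N+:2]([O-:9])CCC1.C[C:3]#[C:7]CC#N>>C[C@@:6]12CCC[N:2]1[O:9][C:7](CC#N)=[C:3]2C`. On the left stands a five-membered ring in which C6 carries a methyl group and a double bond to N2; three methylene groups link C6 back to N2. N2 bears the formal positive charge, and O9, attached to N2, bears the formal negative charge. The second molecule is an alkyne with different groups at its two ends: C3 carries a methyl group, and C7 carries a methylene group that bears the cyano group. Neither alkyne carbon carries a hydrogen, and C6 carries none either.

The step drawn here, read from left to right, is a 1,3-dipolar cycloaddition of a nitrone to an alkyne.

Two bonds form, C6-C3 and O9-C7, and the product has a new five-membered ring of C6, N2, O9, C7 and C3, fused to the old ring through C6 and N2. C6-N2 drops to a single bond. C3-C7 is a triple bond on the left and a double bond on the right, and N2-O9 is drawn as a single bond on both sides. In the product, C6 holds its methyl group, a ring methylene group, N2 and C3, while the methyl group on C3 and the cyanomethyl group on C7 stand on the two carbons of the new double bond.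

The drawing leaves open how high the path climbs and where along it the transition state stands; these are matters for the calculation. Unless the sentence names something else, read every energy as electronic energy at B3LYP-D3(BJ)/def2-SVP in the gas phase and every barrier as measured from the complex of the two partners. By bond order is meant the Wiberg bond order in the IAO basis, by charge the IAO charge.

The atoms to look at on the climb are C6 and C3, and O9 and C7. At 25% of the stretch of the path in which the bonds change, the electronic energy at B3LYP-D3(BJ)/def2-SVP in the gas phase is 19.7 kcal/mol above the complex of the two partners, with C6-C3 at 2.44 Å (bond order 0.14), O9-C7 at 2.23 Å (0.17).

Where does the transition state lie? 42% of the stretch of the path in which the bonds change lies before the transition state. Judged by how far the bond changes have come at the transition state, 32% on average (under 40% early, over 60% late), the transition state is early; the per cent of the stretch says where it lies on the way, which is another measure. The path runs in one stage.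

How high is the saddle point over the complex? The calculation finds a barrier that comes to 22.4 kcal/mol in electronic energy above the complex of the two partners at B3LYP-D3(BJ)/def2-SVP in the gas phase, and beside it stands a barrier that comes to 24.0 kcal/mol in electronic energy above the complex of the two partners at ωB97M-V/def2-TZVP//B3LYP-D3(BJ)/def2-SVP in the gas phase.

How far have C6-C3 and O9-C7 come near the close of the stretch? At 96% of the stretch of the path in which the bonds change, the electronic energy at B3LYP-D3(BJ)/def2-SVP in the gas phase is 17.9 kcal/mol below the complex of the two partners, with C6-C3 at 1.61 Å (bond order 0.92), O9-C7 at 1.44 Å (0.97). From the point at 96% of that stretch the energy has 13.5 kcal/mol yet to fall to the minimum at the product end of the path. The step has a -31.4 kcal/mol reaction energy in electronic energy between the minima at the two ends of the path at B3LYP-D3(BJ)/def2-SVP in the gas phase.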